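The bonds to be made in `O=c1o[cH:5][cH:1][cH:8][cH:4]1.CS(=O)(=O)[C:3](C)=[CH2:2]>>CS(=O)(=O)[C@@:3]1(C)[C@@H:5]2OC(=O)[C@@H:4]([CH:8]=[CH:1]2)[CH2:2]1` are C4-C2 and C5-C3. As drawn, from left to right, this step is a Diels-Alder reaction of a 2-pyrone with an alkene. The pyrone `O=c1[cH:4][cH:8][cH:1][cH:5]o1` is a six-membered ring of five carbons and one oxygen. C4 is joined to the lactone carbonyl carbon and C5 to the ring oxygen, and each carries one hydrogen. The drawn diene runs from C5 through C1 and C8 to C4, with its double bonds at C1-C5 and C4-C8. The alkene `[CH2:2]=[C:3](C)S(C)(=O)=O` has a methylene end at C2, while C3 carries a methyl group and a methylsulfonyl group. C1-C5 drops to a single bond, C4-C8 drops to a single bond, and C2-C3 drops to a single bond, while C8-C1 rises to a double bond. The product `C[C@@:3]1(S(C)(=O)=O)[CH2:2][C@@H:4]2[CH:8]=[CH:1][C@H:5]1OC2=O` has a new six-membered carbocycle made up of C4, C8, C1, C5, C3 and C2, and the lactone link through oxygen and the carbonyl carbon bridges C5 and C4. C3 now bears the methyl group, the methylsulfonyl group, C2 and C5. On geometries from B3LYP-D3(BJ)/def2-SVP throughout: electronic energies in the gas phase, with barriers from the separated molecules. This step's barrier reads 9.0 kcal/mol at B3LYP-D3(BJ)/def2-SVP and 16.0 kcal/mol at B3LYP-D3(BJ)/def2-TZVP, a move by +7.0 kcal/mol. Its class, 180 steps computed alike, has a median of +4.8 kcal/mol for that change, with eight of ten from +4.0 kcal/mol to +6.1 kcal/mol: this step lies over the upper end of that span. What carries over to a next step computed alike is the barrier at B3LYP-D3(BJ)/def2-SVP plus the class's median, with an allowance of 1.3 kcal/mol, as an estimate of the barrier at B3LYP-D3(BJ)/def2-TZVP: in the class itself that held for eight of ten or more of the steps. For this step the sum of 9.0 kcal/mol and the median is 13.8 kcal/mol; the barrier at B3LYP-D3(BJ)/def2-TZVP is 16.0 kcal/mol, 2.2 kcal/mol away, outside the allowance; without the median the distance is 7.0 kcal/mol. The 180 steps counted do not include this step.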